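Two bonds have to be made in `N#Cc1ccc([N:1]=[N+:6]=[N-:7])cc1.CN(C)[CH:4]=[CH2:8]>>CN(C)[C@H:4]1[N:1](c2ccc(C#N)cc2)[N:6]=[N:7][CH2:8]1`: N1-C4 and N7-C8. None is drawn as breaking outright. C4-C8 drops to a single bond, and N1-N6 drops to a single bond.

The azide is a chain of three nitrogens: N1 carries the aryl ring with the cyano group in the para position, N6 stands in the middle with the formal positive charge, and N7 is the terminal atom with the formal negative charge. On the alkene, C4 carries the dimethylamino group and C8 is the methylene end. N1 joins the carbon with the amino group, and N7 joins the methylene end. The product holds a ring of five atoms. The aryl ring and the cyano group are drawn alike on both sides, and so are the two methyl groups of the dimethylamino group.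

As drawn, from left to right, this step is a 1,3-dipolar cycloaddition of an azide to an alkene.

Two questions stand open here: where the transition state lies, and whether the two new bonds change together or one after the other. For all that comes, energies are given in electronic energy at B3LYP-D3(BJ)/def2-SVP in the gas phase and a barrier is counted from the complex of the two partners, unless something else is named. Bond orders are Wiberg bond orders in the IAO basis and charges are IAO charges.

Where on the path does the transition state lie? The transition state comes at 30% of the stretch of the path in which the bonds change. At that saddle point, look at N1-C4 and N7-C8: once 30% of the stretch of the path in which the bonds change lies behind, the electronic energy at B3LYP-D3(BJ)/def2-SVP in the gas phase has come to 12.1 kcal/mol above the complex of the two partners; N1-C4 measures 2.53 Å (bond order 0.14), N7-C8 measures 1.97 Å (0.48).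

How high is the barrier of this step? The calculation gives a 12.1 kcal/mol barrier at B3LYP-D3(BJ)/def2-SVP in the gas phase, in electronic energy, above the complex of the two partners, and beside it stands a 17.4 kcal/mol barrier at ωB97M-V/def2-TZVP//B3LYP-D3(BJ)/def2-SVP in the gas phase, in electronic energy, above the complex of the two partners.

Is the transition state early or late? Early or late is judged here by the bond orders: on average the two forming bonds have come 31% of their way at the transition state (early under 40%, late over 60%), which makes it early; the place on the way, in per cent of the stretch, is a second measure.

Which of the two new bonds has come further there? At the transition state, N1-C4 is less advanced than N7-C8.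

Do N1-C4 and N7-C8 change together or one after the other? Along the path N1-C4 lags behind N7-C8. The path has a single stage.

At which place on the stretch is each of them half changed? N7-C8 is half changed at 31% of the stretch of the path in which the bonds change, and N1-C4 is half changed at 72% of that stretch.

The next point to look at again concerns N1-C4 and N7-C8: once 75% of the stretch of the path in which the bonds change lies behind, the electronic energy at B3LYP-D3(BJ)/def2-SVP in the gas phase has come to 1.1 kcal/mol above the complex of the two partners; N1-C4 measures 1.99 Å (bond order 0.49), N7-C8 measures 1.50 Å (0.95).

The path goes on beyond the point at 75% of that stretch: the energy there is still 18.9 kcal/mol above the minimum at the product end of the path. For the step as drawn, the calculation finds a -17.8 kcal/mol reaction energy at B3LYP-D3(BJ)/def2-SVP in the gas phase, in electronic energy, between the minima at the two ends of the path.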